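Which bonds have to be made and broken in `O=[C:6]1[CH:9]=[C:5](Cl)[C@H:3]1C1CC1>>O=[C:6]=[CH:9]/[C:5](Cl)=[CH:3]\C1CC1`? C6-C3 breaks, and the drawing shows no new bond between atoms that were apart.

The step drawn here, read from left to right, is an electrocyclic ring opening of a cyclobutenone to a vinylketene.

What is the reactant? It is a four-membered ring of C6, C9, C5 and C3, with C6 as the carbonyl carbon and a double bond between C9 and C5.

What sits at the reacting atoms? C5 carries the chlorine, and C9 a hydrogen. C3 is a stereocentre and carries a hydrogen and a cyclopropyl group.

What happens to the other ring bonds? C6-C9 rises to a double bond, C5-C3 rises to a double bond, and C9-C5 drops to a single bond.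

What is the product? It is an open chain in which C6 bears two double bonds, one to oxygen and one to C9.

The barriers told here are electronic energies, all at B3LYP-D3(BJ)/def2-SVP; the geometries are those optimised in the gas phase, and a solvent model enters by single-point energies on them; barriers are heights above the reactant at its lowest located minimum. From the gas phase to a conductor-like polarizable continuum model of acetonitrile this step's barrier goes from 26.9 kcal/mol to 27.7 kcal/mol: a change of +0.8 kcal/mol. Looking at all 919 counted steps of this class, eight of ten shifts lie from +0.4 kcal/mol to +2.1 kcal/mol, around a median of +1.4 kcal/mol; this step belongs to those counted and lies within that span. Should a further step of the class come up, the barrier in the gas phase plus 1.4 kcal/mol serves as the estimate of the one in the conductor-like model of acetonitrile; that estimate has a margin of 1.0 kcal/mol, the span's greatest distance from the median; the margin is as wide as the shift scatters in the class and says nothing of a model's accuracy; the margin of this class is larger than half of its median shift (1.0 kcal/mol against 1.4 kcal/mol): in eight of ten counted steps the barrier shifts the same way, by +0.4 kcal/mol at one end and +2.1 kcal/mol at the other. With this step's own numbers the rule reads 26.9 kcal/mol plus 1.4 kcal/mol, or 28.3 kcal/mol, and the calculation in the conductor-like model of acetonitrile has 27.7 kcal/mol; the gap, 0.6 kcal/mol, lies inside the margin; the barrier in the gas phase, left as it is, lies 0.8 kcal/mol from the value computed in the conductor-like model of acetonitrile.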